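`Clc1cccc([C:1]#[N+:6][O-:4])c1.COC(=O)[C:3]#[C:8]C(F)(F)F`

Two bonds have to be made in this cycloaddition, C1-C3 and O4-C8, and none is broken outright. The reactants are the nitrile oxide `Clc1cccc([C:1]#[N+:6][O-:4])c1` and the alkyne `COC(=O)[C:3]#[C:8]C(F)(F)F`; the product is `COC(=O)[c:3]1[c:1](-c2cccc(Cl)c2)[n:6][o:4][c:8]1C(F)(F)F`. In the nitrile oxide, C1 carries the chlorophenyl ring and is drawn with a triple bond to N6, which bears a formal positive charge and is joined to the formally negative O4. In the alkyne, C3 carries the methyl ester group and C8 the trifluoromethyl group. In the product drawing, C1, N6, O4, C8 and C3 make up a five-membered ring, with the aryl group, the ester group and the trifluoromethyl group on three neighbouring ring carbons.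

Several things are open once the drawings have been read. Where on the path does the transition state lie? How high is it? Does one of the two new bonds run in front of the other at the saddle point? And do the bond changes come in a single sweep or in separate episodes?

Two conventions are needed for what comes next. For the bonding descriptors, charges are IAO charges and bond orders are Wiberg bond orders in the IAO basis. For the energies, barriers are counted from the complex of the two partners; unless something else is named they are given in electronic energy, in the gas phase, at B3LYP-D3(BJ)/def2-SVP.

The path is taken from the reactant end. The place to look is the pair of contacts between the ends of the nitrile oxide and the two alkyne carbons: at 26% of the stretch of the path in which the bonds change the electronic energy at B3LYP-D3(BJ)/def2-SVP in the gas phase is 13.2 kcal/mol above the complex of the two partners, with C1-C3 at 2.32 Å (bond order 0.19), O4-C8 at 2.17 Å (0.23). The saddle point is close by on the same scale, as the transition state comes at 29% of the stretch of the path in which the bonds change. There the reacting atoms form a ring of five atoms, and judged by how far the bond changes have come, the transition state is early. As to the two contacts, O4-C8 and C1-C3 are about equally far along at the transition state.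

The height of the saddle point is then the matter of interest. The path's own level assigns it a 13.4 kcal/mol barrier in electronic energy above the complex of the two partners at B3LYP-D3(BJ)/def2-SVP in the gas phase. A single-point refinement on the same geometry yields a 14.1 kcal/mol barrier in electronic energy above the complex of the two partners at ωB97M-V/def2-TZVP//B3LYP-D3(BJ)/def2-SVP in the gas phase.

Beyond the saddle point, the question is where each new bond passes the midpoint of its change. In the calculation, C1-C3 is half changed at 54% of the stretch of the path in which the bonds change, and O4-C8 is half changed at 57% of that stretch. On the shape of the whole process, along the path the bonds change in one stage.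

What remains is the product end, where the two contacts can be inspected as ring bonds of the heterocycle: at 97% of the stretch of the path in which the bonds change the electronic energy at B3LYP-D3(BJ)/def2-SVP in the gas phase is 48.9 kcal/mol below the complex of the two partners, with C1-C3 at 1.50 Å (bond order 1.14), O4-C8 at 1.43 Å (1.07).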